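Let us start with what is drawn on the board. The furan `CC[c:8]1[cH:1][cH:7][cH:6]o1` carries an ethyl group on C8, next to the ring oxygen, while C6, C7 and C1 bear only hydrogen. The aldehyde `COC(=O)[CH:3]=[O:9]` has a methyl ester group directly on C3, and O9 is the aldehyde oxygen. C8-C3 forms and C6-O9 forms, so a ring of six reacting atoms closes, in an endo arrangement, with the ester carbonyl group s-trans to the reacting C3-O9 double bond. The product is `CC[C@@]12C=C[C@@H](O[C@H]1C(=O)OC)O2`.

What would one expect from these structures alone? The forecaster reasoned that the furan must give up the stabilisation of its cyclic conjugation. It thought that a carbonyl group should be a weaker partner than an activated alkene, so the climb was expected to be costly. For the reaction energy the forecaster argued that two new single bonds would repay the lost carbon-oxygen double bond and the lost ring stabilisation only narrowly, so the adduct should lie slightly below the reactants.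

Now we need an energy, and a convention for it: what follows is electronic energy at ωB97M-V/def2-TZVP on geometries from B3LYP-D3(BJ)/def2-SVP in the gas phase wherever nothing else is named, with each barrier counted from the separated molecules. For this saddle point the calculation gives a barrier of 15.4 kcal/mol in electronic energy above the separated molecules at ωB97M-V/def2-TZVP//B3LYP-D3(BJ)/def2-SVP in the gas phase. On the height of the climb, the blind forecast of 23.0 kcal/mol for the barrier in electronic energy above the separated molecules at ωB97M-V/def2-TZVP//B3LYP-D3(BJ)/def2-SVP in the gas phase was 7.6 kcal/mol too high. The adduct comes out with a -5.0 kcal/mol reaction energy in electronic energy between the separate, relaxed molecules of the two sides at ωB97M-V/def2-TZVP//B3LYP-D3(BJ)/def2-SVP in the gas phase. The blind forecast of -6.0 kcal/mol for the reaction energy in electronic energy between the separate, relaxed molecules of the two sides at ωB97M-V/def2-TZVP//B3LYP-D3(BJ)/def2-SVP in the gas phase was 1.0 kcal/mol too low, which counts as a hit.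

The same saddle point carries other numbers, so we walk through the kinds of energy. With vibrations at rest included we have a barrier of 17.1 kcal/mol in electronic energy with zero-point energy above the separated molecules at ωB97M-V/def2-TZVP//B3LYP-D3(BJ)/def2-SVP in the gas phase. Next on the board is a barrier of 16.2 kcal/mol in enthalpy above the separated molecules at ωB97M-V/def2-TZVP//B3LYP-D3(BJ)/def2-SVP in the gas phase. Then comes a barrier of 31.0 kcal/mol in free energy (harmonic, 1 atm) above the separated molecules at ωB97M-V/def2-TZVP//B3LYP-D3(BJ)/def2-SVP in the gas phase. Treating the soft vibrations differently, we write a barrier of 31.4 kcal/mol in free energy (low modes after Grimme, 1 atm) above the separated molecules at ωB97M-V/def2-TZVP//B3LYP-D3(BJ)/def2-SVP in the gas phase. The standard state of a free energy for a dissolved species is a fixed reference concentration of one mole per litre, in place of a reference pressure. With that reference we obtain a barrier of 29.5 kcal/mol in free energy (low modes after Grimme, 1 M) above the separated molecules at ωB97M-V/def2-TZVP//B3LYP-D3(BJ)/def2-SVP in the gas phase.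

Finally, from where do we count? The two partners form a complex on their way in, and from that zero we find a barrier of 21.2 kcal/mol in electronic energy above the complex of the two partners at ωB97M-V/def2-TZVP//B3LYP-D3(BJ)/def2-SVP in the gas phase.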